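In `C1C[C:10]([CH3:4])=[C:5]([N-:9][N+:3]#[C:1]C2CC2)C1>>C1C[C:10](=[CH2:4])/[C:5](=[N:9]\[N:3]=[CH:1]\C2CC2)C1`, H4-C1 has to be made and H4-C4 has to be broken.

The step drawn here, read from left to right, is a [1,6] shift of hydrogen from a methyl group, cis to the dipole on the far carbon of the vinyl group, to the nitrile carbon of an N-vinyl nitrile imine, giving an azine.

This shift is one of two rival steps of this nitrile imine, and this calculation does not show it to beat the other, ring closure to a 4H-pyrazole.

What is the reactant? It is a cyclopentene with its ring double bond between C10 and C5. C10 bears the methyl carbon C4, and C5 bears N9. N9 has a formal negative charge and is bonded to N3, which has a formal positive charge. N3 is triply bonded to C1, and C1 carries a cyclopropyl group.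

Which other bonds change as drawn? H4 passes from C4 to C1. C4-C10 rises to a double bond, C5-N9 rises to a double bond, and C10-C5 drops to a single bond. N3-C1 is drawn triple in the reactant and double in the product.

What do the reacting atoms carry in the product? C4 is a methylene end on the ring carbon C10. C1 carries the former H4 beside the cyclopropyl group. The azine has no formal charges.

One level serves throughout, B3LYP-D3(BJ)/def2-SVP, and the energies are electronic; every barrier is taken from the reactant at its lowest located minimum; the structures are the gas-phase ones throughout, and a solvent model is laid on them in single-point calculations.

For this step a barrier of 25.6 kcal/mol in the gas phase stands beside one of 24.9 kcal/mol in a conductor-like polarizable continuum model of acetonitrile, and the shift is -0.7 kcal/mol.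

Looking at all 99 counted steps of this class, the shift of the barrier has -0.7 kcal/mol as its median and -1.1 kcal/mol to -0.3 kcal/mol as the span of eight in ten; this step is one of the counted; it lies within that span.

As for a further step of this class, the barrier in the gas phase less 0.7 kcal/mol serves as the estimate of the one in the conductor-like model of acetonitrile, plus or minus 0.4 kcal/mol (so far does the span reach from its median); what the margin covers is the shift's spread among the counted steps, not a model's error; more than half of the median shift is margin here (0.4 kcal/mol of 0.7 kcal/mol): the direction carries to a further step, the size much less so.

For the step at hand, 25.6 kcal/mol less 0.7 kcal/mol gives 24.9 kcal/mol, the very value computed in the conductor-like model of acetonitrile, to the tenth; without the 0.7 kcal/mol of the rule the gap is 0.7 kcal/mol.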